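The bonds to make and break, in `C[CH2:1][CH2:3][O:2][NH:4]O>>O/[N:4]=[O+:2]\[CH2-:3].C[CH3:1]`, are these: C1-H4 forms, C3-C1 breaks and N4-H4 breaks. Let us read both sides of the board slowly. On the left, H4 is bonded to N4, which also carries a hydroxyl group and is joined to O2; O2 is joined to C3, and C3 to C1, which bears a methyl group. On the right, C1 has taken H4 and leaves with its methyl group as `CC`. C3 stays on O2 in `[CH2-:3]/[O+:2]=[N:4]\O`, drawn with a formal plus charge on O2 and a formal minus charge on C3.

We work from one set of structures: the saddle point and the minima on both sides are optimised at B3LYP-D3(BJ)/def2-SVP in the gas phase, and every other level is a single point on those geometries. That leaves us three questions. How high is this saddle point at the level of its own geometry? What do the other levels give for it? And how large is the energy of the step from end to end?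

To keep our count straight, unless something else is named, an energy here is an electronic energy at B3LYP-D3(BJ)/def2-SVP in the gas phase, and a barrier is counted from the minimum at the reactant end of the path. For the level of the geometry, the calculation finds a 79.5 kcal/mol barrier in electronic energy above the minimum at the reactant end of the path at B3LYP-D3(BJ)/def2-SVP in the gas phase. Staying with the same basis set, we write down an 80.0 kcal/mol barrier in electronic energy above the minimum at the reactant end of the path at B3LYP/def2-SVP//B3LYP-D3(BJ)/def2-SVP in the gas phase. The third level on our list gives an 84.8 kcal/mol barrier in electronic energy above the minimum at the reactant end of the path at ωB97M-V/def2-TZVP//B3LYP-D3(BJ)/def2-SVP in the gas phase.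

Now the step from end to end. The level of the geometry gives a 44.4 kcal/mol reaction energy in electronic energy between the minima at the two ends of the path at B3LYP-D3(BJ)/def2-SVP in the gas phase. Beside it we put a 42.9 kcal/mol reaction energy in electronic energy between the minima at the two ends of the path at B3LYP/def2-SVP//B3LYP-D3(BJ)/def2-SVP in the gas phase. The third level gives a 53.5 kcal/mol reaction energy in electronic energy between the minima at the two ends of the path at ωB97M-V/def2-TZVP//B3LYP-D3(BJ)/def2-SVP in the gas phase.

That brings us to the shifts against the geometry's own level. We start with the dispersion term alone: at B3LYP-D3(BJ)/def2-SVP, in electronic energy, the D3(BJ) dispersion term moves the barrier, counted from the minimum at the reactant end of the path, by 0.5 kcal/mol, which counts as about the same. For the remaining level, in electronic energy in the gas phase, the change from B3LYP-D3(BJ)/def2-SVP to ωB97M-V/def2-TZVP//B3LYP-D3(BJ)/def2-SVP raises the barrier, counted from the minimum at the reactant end of the path, by 5.3 kcal/mol.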